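The labelled reaction `COC[C@@:4]1(C)[O:5][O:1][O:6][CH2:2]1>>[O+:6]([O-:1])=[CH2:2].COC[C:4](C)=[O:5]` starts from one molecule whose two reacting carbons carry different groups: C4 bears a methyl group and a methoxymethyl group, while C2 bears two hydrogens. The step drawn here, read from left to right, is a cycloreversion of a primary ozonide to a carbonyl oxide and a carbonyl compound. The reactant is a saturated five-membered ring of two carbons and three oxygens, running C4, O5, O1, O6, C2 and back to C4. The three oxygens form an unbroken chain with O1 in the middle, O5 joined to O1 on one side and O6 joined to O1 on the other. The two carbons close the ring through a direct bond, C2-C4, and each caps one end of the oxygen chain: O5 is attached to C4 and O6 to C2. Every ring bond is drawn single and every atom is drawn neutral. C4 carries four different substituents, namely O5, C2, the methyl group and the methoxymethyl group, and the structure is drawn with a defined configuration at that centre. The methoxymethyl group is attached to C4 through its methylene carbon, and its ether oxygen stands outside the ring. Two ring bonds break: C2-C4, the one carbon-carbon bond of the ring, and O1-O5, one of its two oxygen-oxygen bonds. C2-O6 rises to a double bond, and O5-C4 rises to a double bond. Two separate molecules result. In the carbonyl oxide `[CH2:2]=[O+:6][O-:1]`, C2 keeps its two hydrogens, O6 bears a formal positive charge and O1, now terminal, bears a formal negative charge. In the ketone `COC[C:4](C)=[O:5]`, the carbonyl carbon C4 has three substituents and is drawn without a configuration. B3LYP-D3(BJ)/def2-SVP for energies, geometries and harmonic frequencies alike, an ideal gas at 298.15 K and 1 atm; in this class one molecule passes through the saddle point, and barriers count from the reactant at its lowest located minimum. A Gibbs free energy of activation adds to the electronic barrier the changes in zero-point energy, thermal enthalpy and, times minus the temperature, entropy. This reaction's barrier: 17.9 kcal/mol in electronic energy, 15.7 kcal/mol in free energy; the correction is -2.2 kcal/mol. One molecule keeps its translation and nearly all its rotation: the entropy term alone comes to -0.4 kcal/mol. 32 reactions counted for the class: a median correction of -2.1 kcal/mol, four in five between -2.5 kcal/mol and -1.6 kcal/mol; here it lies inside that range. A margin of 0.5 kcal/mol around the electronic barrier less 2.1 kcal/mol took in at least four in five of these reactions: keep it for a further reaction. 17.9 kcal/mol less 2.1 kcal/mol leaves 15.8 kcal/mol; computed: 15.7 kcal/mol; the gap, 0.1 kcal/mol, lies inside the margin.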